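Question: for the step `C/[C:5]([C:2](=[O:6])[OH:9])=[C:7](\N)O>>C[C:5](=[C:2]=[O:6])[C:7](N)(O)[OH:9]`, how high is the barrier, how long are the two changing bonds at the transition state, and where on the path does the saddle point lie?

The forecaster could see the two drawn structures, the list of bonds that change, and the method and medium that were to be used; it could see no energy, no length and no bond order. The structures themselves say this. In the reactant `C/[C:5]([C:2](=[O:6])[OH:9])=[C:7](\N)O` the hydroxyl oxygen O9 belongs to the acid group on C2, and C2 is joined to C5, which is doubly bonded to C7. C7 carries an amino group and a hydroxyl group, and C5 carries a methyl group. In the product `C[C:5](=[C:2]=[O:6])[C:7](N)(O)[OH:9]` O9 stands on C7. C2-O9 breaks and C7-O9 forms. C7-C5 drops to a single bond, and C2-C5 rises to a double bond. The reacting atoms C2, C5, C7 and O9 close a ring of four atoms at the transition state.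

From this the forecaster reasoned that the hydroxyl oxygen would have to bridge both carbon ends of a small ring. It reasoned that the angles at O9 and C5 would be compressed and that the oxygen lone pairs could overlap only poorly with both carbons at once. The climb was therefore expected to be that of a costly rearrangement. The forecaster thought the product a poor one, since it would give up the acid group for a reactive cumulated unit and would gather three heteroatoms on one saturated carbon. On that ground it expected the saddle point to look like the product. The new bond should then already be drawn in, and the breaking bond should be stretched beyond it. The forecaster judged that the amino and hydroxyl groups on C7 would help somewhat.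

Now the calculation, geometry before energy. On its course, the path has a single stage. The saddle point shows 1.82 Å for C7-O9 and 1.75 Å for C2-O9 at the transition state. For reference, the calculation gives C2-O9 measuring 1.39 Å at the reactant end of the path and C7-O9 measuring 1.42 Å at the product end of the path. On conventions, bond orders are Wiberg bond orders in the IAO basis and charges are IAO charges. As to how far the bonds have come, the two forming and breaking bonds have made 49% of their change in bond order on average at the transition state. The ring bonds that are kept have a bond order of 1.01 for C7-C5 and a bond order of 1.48 for C2-C5.

For the energies, energies are given in electronic energy at B3LYP-D3(BJ)/def2-SVP in the gas phase, unless something else is named, and a barrier is counted from the minimum at the reactant end of the path. The calculation gives a 56.0 kcal/mol barrier in electronic energy above the minimum at the reactant end of the path at B3LYP-D3(BJ)/def2-SVP in the gas phase. Across the methods, the same saddle point gives a barrier in electronic energy above the minimum at the reactant end of the path in the gas phase of 57.2 kcal/mol at M06-2X/def2-TZVP, 53.6 kcal/mol at ωB97M-V/def2-TZVP and 56.0 kcal/mol at B3LYP-D3(BJ)/def2-SVP. From end to end the calculation gives a reaction energy of 37.3 kcal/mol in electronic energy between the minima at the two ends of the path at B3LYP-D3(BJ)/def2-SVP in the gas phase.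

The verdicts come item by item. On the barrier, the blind forecast of 50.0 kcal/mol for the barrier in electronic energy above the minimum at the reactant end of the path at B3LYP-D3(BJ)/def2-SVP in the gas phase came out 6.0 kcal/mol too low. On the new bond, the blind forecast of 1.85 Å for C7-O9 at the transition state came out 0.03 Å too long, which counts as a hit. On the bond that is given up, the forecast of 2.00 Å for C2-O9 came out 0.25 Å too long. On the place of the saddle point, the blind forecast that the transition state would be late does not hold: the saddle point is central.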